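The forecaster had before it the two drawn reactants, the drawn product and the list of bonds that change; it had no geometry, no energy and no bond order from any calculation. The reaction is `F/[CH:9]=[CH:6]/[CH:8]=[CH2:3].CC(C)[CH:4]=[O:1]>>CC(C)[C@@H:4]1[CH2:3][CH:8]=[CH:6][C@@H:9](F)[O:1]1`. To fix the names, partner A is `[CH2:3]=[CH:8]/[CH:6]=[CH:9]/F`, which bears C3, C6, C8 and C9, and partner B is `CC(C)[CH:4]=[O:1]`, which bears O1 and C4. As drawn, C3-C4 forms and C9-O1 forms, and the product holds a ring of six atoms in which C9 bears the fluorine and C4 the isopropyl group. The path considered is the exo one.

The forecaster reasoned that the aldehyde would be a reluctant partner, since its carbonyl carbon carries no activating group. It thought that the fluorine on C9 would leave the ends of the other partner without pronounced polarisation. With no catalyst at hand, and with two molecules having to join into one, the barrier was expected to be high. On the geometry, the forecaster argued that C4 should be the better acceptor and C3 the better donor, so that the carbon-carbon contact should be the tighter of the two. The carbon-oxygen contact was expected to stay open wider, because the forecaster judged the oxygen to be the less reactive end and the fluorine-bearing carbon to be somewhat deactivated. The ring closure as a whole was pictured as lying midway, so a central transition state was expected.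

The geometry of the saddle point comes up before any energy. In the optimised structure the reacting atoms form a ring of six atoms, with C3-C4 at 2.06 Å at the transition state. The forecast of 2.08 Å for C3-C4 came out 0.02 Å too long, which counts as a hit. The other closing contact of the ring appears as C9-O1 at 2.03 Å. For this carbon-oxygen distance, the forecast of 2.42 Å for C9-O1 came out 0.39 Å too long.

The question of height needs a convention, stated once: unless something else is named, an energy here is a free energy (low modes after Grimme, 1 M) at ωB97M-V/def2-TZVP on geometries from B3LYP-D3(BJ)/def2-SVP in the gas phase, and a barrier is counted from the separated molecules. With several functionals applied to one set of structures, keeping the structures of the saddle point and of the minima on both sides as B3LYP-D3(BJ)/def2-SVP gave them, the barrier in free energy (low modes after Grimme, 1 M) above the separated molecules in the gas phase is 33.5 kcal/mol at B3LYP-D3(BJ)/def2-SVP, 40.4 kcal/mol at B3LYP/6-31G(d), 37.3 kcal/mol at B3LYP-D3(BJ)/def2-TZVP, 37.4 kcal/mol at M06-2X/6-311+G(d,p) and 38.4 kcal/mol at ωB97M-V/def2-TZVP. As to the height, the blind forecast of 33.0 kcal/mol for the barrier in free energy (low modes after Grimme, 1 M) above the separated molecules at ωB97M-V/def2-TZVP//B3LYP-D3(BJ)/def2-SVP in the gas phase came out 5.4 kcal/mol too low.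

What remains is where on the way from reactants to product the saddle point lies, and that calls for a measure of bonding. Throughout, charges are IAO charges and bond orders are Wiberg bond orders in the IAO basis, at B3LYP-D3(BJ)/def2-SVP. By this measure C3-C4 has made 46% of its change in bond order at the transition state, and C9-O1 has made 31% of its change in bond order. The calculation further indicates that the two forming bonds have made 38% of their change in bond order on average. Concerning the position of the saddle point, the blind forecast that the transition state would be central does not hold: the saddle point is early.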